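How high is the barrier of this step, and how far does that number differ from one level of theory to another?

Let us start from the drawing, before any energy comes in. `C[CH:2]=[N+:5]=[N-:4].C/[CH:7]=[CH:3]\C=O>>C[C@H:2]1[N:5]=[N:4][C@H:3](C=O)[C@@H:7]1C` In the first molecule, C2 carries a methyl group and one hydrogen, and it is bonded to N5, with N4 at the end of the chain. In the second molecule, C7 carries a methyl group, C3 carries the carbonyl group, and these two carbons share a double bond. So the carbonyl group stands directly on the carbon that bonds to N4, and each carbon of the new C2-C7 bond carries a methyl group. Now read the right-hand side. C2-C7 is a new bond and N4-C3 is a new bond, so a five-membered ring closes through C2, N5, N4, C3 and C7. C2-N5 drops to a single bond, and C7-C3 drops to a single bond.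

The step drawn here, read from left to right, is a 1,3-dipolar cycloaddition of a diazo compound to an alkene.

The saddle point was located at B3LYP-D3(BJ)/def2-SVP. There the reacting atoms form a ring of five atoms, and the shape is s-cis, with the oxygen of the carbonyl group on the same side of its bond to C3 as the double bond C7-C3. The saddle point and the minima on both sides were optimised at that level, and every other level you will meet here is a single point on those geometries.

Two questions are open. What barrier does the level of the optimisation give? And what does each other level give, with what shift?

Unless something else is named, barriers are counted from the separated molecules and given in electronic energy, in the gas phase, at B3LYP-D3(BJ)/def2-SVP. The calculation gives a barrier of 5.1 kcal/mol above the separated molecules, in electronic energy at B3LYP-D3(BJ)/def2-SVP in the gas phase. For the step read from left to right, it finds a reaction energy that comes to -29.5 kcal/mol between the separate, relaxed molecules of the two sides, in electronic energy at B3LYP-D3(BJ)/def2-SVP in the gas phase.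

Now the other levels, one name at a time. We begin with B3LYP/def2-SVP, which has the same basis set. On those geometries it yields a barrier of 12.6 kcal/mol above the separated molecules, in electronic energy at B3LYP/def2-SVP//B3LYP-D3(BJ)/def2-SVP in the gas phase. Beside it stands a reaction energy that comes to -22.5 kcal/mol between the separate, relaxed molecules of the two sides, in electronic energy at B3LYP/def2-SVP//B3LYP-D3(BJ)/def2-SVP in the gas phase. In electronic energy in the gas phase, the change from B3LYP-D3(BJ)/def2-SVP to B3LYP/def2-SVP//B3LYP-D3(BJ)/def2-SVP raises the barrier, counted from the separated molecules, by 7.5 kcal/mol.

Next take another functional with two basis sets, one after the other: M06-2X/6-311+G(d,p) and M06-2X/def2-TZVP. The first of this pair returns a barrier of 6.7 kcal/mol above the separated molecules, in electronic energy at M06-2X/6-311+G(d,p)//B3LYP-D3(BJ)/def2-SVP in the gas phase. With it comes a reaction energy that comes to -37.4 kcal/mol between the separate, relaxed molecules of the two sides, in electronic energy at M06-2X/6-311+G(d,p)//B3LYP-D3(BJ)/def2-SVP in the gas phase. In electronic energy in the gas phase, the change from B3LYP-D3(BJ)/def2-SVP to M06-2X/6-311+G(d,p)//B3LYP-D3(BJ)/def2-SVP raises the barrier, counted from the separated molecules, by 1.6 kcal/mol.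

What does the second basis set give? On the same geometries it returns a barrier of 8.9 kcal/mol above the separated molecules, in electronic energy at M06-2X/def2-TZVP//B3LYP-D3(BJ)/def2-SVP in the gas phase. Alongside stands a reaction energy that comes to -34.3 kcal/mol between the separate, relaxed molecules of the two sides, in electronic energy at M06-2X/def2-TZVP//B3LYP-D3(BJ)/def2-SVP in the gas phase. In electronic energy in the gas phase, the change from B3LYP-D3(BJ)/def2-SVP to M06-2X/def2-TZVP//B3LYP-D3(BJ)/def2-SVP raises the barrier, counted from the separated molecules, by 3.8 kcal/mol.

One level remains, ωB97X-D/def2-SVP, which has the basis set of the optimisation. Here we read a barrier of 8.0 kcal/mol above the separated molecules, in electronic energy at ωB97X-D/def2-SVP//B3LYP-D3(BJ)/def2-SVP in the gas phase. The two sides of the step are then separated by a reaction energy that comes to -37.5 kcal/mol between the separate, relaxed molecules of the two sides, in electronic energy at ωB97X-D/def2-SVP//B3LYP-D3(BJ)/def2-SVP in the gas phase. In electronic energy in the gas phase, the change from B3LYP-D3(BJ)/def2-SVP to ωB97X-D/def2-SVP//B3LYP-D3(BJ)/def2-SVP raises the barrier, counted from the separated molecules, by 2.9 kcal/mol.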